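Let's start with the ring on the board, `CC(=O)N(C)[C:5]1=[CH:7][CH2:1][C:6](=[O:3])[CH2:2]1`. It is a five-membered ring with a ketone carbon, C6, carrying O3. On each side of C6 sits a methylene carbon, C1 and C2. The ring's double bond joins C5 and C7. C7 carries one hydrogen and is joined to C1, while C5 is joined to C2 and carries the nitrogen, which also bears a methyl group and an acetyl group.

Now the other side of the arrow. C6 leaves with O3 as carbon monoxide, so two bonds break, C1-C6 and C2-C6, both at the same carbon. C1-C7 rises to a double bond, C5-C2 rises to a double bond, C6-O3 rises to a triple bond, and C7-C5 drops to a single bond. What stays behind is the open diene `[CH2:1]=[CH:7][C:5](=[CH2:2])N(C)C(C)=O`, with the amide nitrogen still on C5.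

We take the saddle point of this step and the minima on both sides as optimised at B3LYP-D3(BJ)/def2-SVP, and every other level is a single point on those geometries. What does a change of level do to the barrier of this one saddle point? What does the barrier come to at each level? And what does the reaction energy come to?

Before we write up any energy, the level is B3LYP-D3(BJ)/def2-SVP in the gas phase and the energies are given in electronic energy, unless something else is named; a barrier is counted from the reactant at its lowest located minimum.

We take the levels one at a time, beginning with the shifts. Starting the tour, set against B3LYP-D3(BJ)/def2-SVP, B3LYP/6-31G(d)//B3LYP-D3(BJ)/def2-SVP moves the barrier, counted from the reactant at its lowest located minimum, by 0.7 kcal/mol, which counts as about the same, both in electronic energy in the gas phase. Next on the board, set against B3LYP-D3(BJ)/def2-SVP, B3LYP-D3(BJ)/6-31G(d)//B3LYP-D3(BJ)/def2-SVP lowers the barrier, counted from the reactant at its lowest located minimum, by 2.2 kcal/mol, both in electronic energy in the gas phase. Turning to a further level, set against B3LYP-D3(BJ)/def2-SVP, M06-2X/6-311+G(d,p)//B3LYP-D3(BJ)/def2-SVP moves the barrier, counted from the reactant at its lowest located minimum, by 0.1 kcal/mol, which counts as about the same, both in electronic energy in the gas phase. Closing the tour, set against B3LYP-D3(BJ)/def2-SVP, ωB97X-D/6-311+G(d,p)//B3LYP-D3(BJ)/def2-SVP raises the barrier, counted from the reactant at its lowest located minimum, by 4.1 kcal/mol, both in electronic energy in the gas phase.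

Now we write the heights themselves, in the same order. For this saddle point, the barrier in electronic energy above the reactant at its lowest located minimum in the gas phase, always with the saddle point and the minima on both sides as optimised at B3LYP-D3(BJ)/def2-SVP, comes to 53.2 kcal/mol at B3LYP-D3(BJ)/def2-SVP, 52.6 kcal/mol at B3LYP/6-31G(d), 51.0 kcal/mol at B3LYP-D3(BJ)/6-31G(d), 53.3 kcal/mol at M06-2X/6-311+G(d,p) and 57.3 kcal/mol at ωB97X-D/6-311+G(d,p).

That leaves the whole change, from the ring to the diene and carbon monoxide. We begin the list with a reaction energy in electronic energy between the separate, relaxed molecules of the two sides at B3LYP-D3(BJ)/def2-SVP in the gas phase that comes to 29.5 kcal/mol. Beside it goes a reaction energy in electronic energy between the separate, relaxed molecules of the two sides at B3LYP/6-31G(d)//B3LYP-D3(BJ)/def2-SVP in the gas phase that comes to 26.9 kcal/mol, and then a reaction energy in electronic energy between the separate, relaxed molecules of the two sides at B3LYP-D3(BJ)/6-31G(d)//B3LYP-D3(BJ)/def2-SVP in the gas phase that comes to 29.1 kcal/mol. Next we write a reaction energy in electronic energy between the separate, relaxed molecules of the two sides at M06-2X/6-311+G(d,p)//B3LYP-D3(BJ)/def2-SVP in the gas phase that comes to 24.0 kcal/mol, and the list closes with a reaction energy in electronic energy between the separate, relaxed molecules of the two sides at ωB97X-D/6-311+G(d,p)//B3LYP-D3(BJ)/def2-SVP in the gas phase that comes to 27.5 kcal/mol.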